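Task: follow the step below from the reactant end of its path to the product end, and state where the transition state lies and how high its barrier stands.

The reaction as drawn is `CC(=O)/[CH:3]=[CH:9]/[O:6][CH2:8][C:7]#[CH:4]>>CC(=O)[C@H:3]([CH:4]=[C:7]=[CH2:8])[CH:9]=[O:6]`. In the reactant, C3 carries an acetyl group and is double-bonded to C9. C9 carries a hydrogen and O6, and O6 is joined to the methylene carbon C8. C8 stands on C7, which is triple-bonded to the terminal carbon C4, and C4 carries one hydrogen. In the product, C3 carries the same acetyl group, a hydrogen, C9 and C4. C9 is now an aldehyde carbon, double-bonded to O6, and C4, C7 and C8 make up the allene, with C8 as its methylene end. The labels run along one chain: C3, C9, O6, C8, C7, C4. Between the two drawings C3-C4 forms and joins the ends of that chain, and O6-C8 breaks in its middle. C9-O6 rises to a double bond and C3-C9 drops to a single bond. C8-C7 rises to a double bond, and C7-C4 goes from a triple to a double bond.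

As drawn, from left to right, this step is a propargyl Claisen-type [3,3]-sigmatropic rearrangement to an allene. Along the path the bonds change in one stage.

For the energies, the level is B3LYP-D3(BJ)/def2-SVP in the gas phase and the energies are given in electronic energy, unless something else is named; a barrier is counted from the minimum at the reactant end of the path. By bond order is meant the Wiberg bond order in the IAO basis, by charge the IAO charge.

The two bonds to watch are C3-C4 and O6-C8. At 1% of the stretch of the path in which the bonds change the electronic energy at B3LYP-D3(BJ)/def2-SVP in the gas phase is 19.2 kcal/mol above the minimum at the reactant end of the path, with C3-C4 at 2.62 Å (bond order 0.04), O6-C8 at 1.47 Å (0.87).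

Where does the transition state lie? The transition state lies at 38% of the stretch of the path in which the bonds change. At the transition state the reacting atoms form a ring of six atoms, and the acetyl group on C3 is s-cis: its oxygen stands on the same side of its bond to C3 as the double bond C3-C9.

How high is it? The climb to that point comes out as a barrier of 30.7 kcal/mol in electronic energy above the minimum at the reactant end of the path at B3LYP-D3(BJ)/def2-SVP in the gas phase. Beside it stands a barrier of 35.1 kcal/mol in electronic energy above the minimum at the reactant end of the path at ωB97M-V/def2-TZVP//B3LYP-D3(BJ)/def2-SVP in the gas phase.

How far have the bond changes come there? Judged by how far the bond changes have come at the transition state, 39% on average (under 40% early, over 60% late), the transition state is early; the per cent of the stretch says where it lies on the way, which is another measure.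

Now look again at C3, C4, O6 and C8. At 48% of the stretch of the path in which the bonds change the electronic energy at B3LYP-D3(BJ)/def2-SVP in the gas phase is 28.6 kcal/mol above the minimum at the reactant end of the path, with C3-C4 at 2.07 Å (bond order 0.49), O6-C8 at 1.94 Å (0.34). At 48% of that stretch the path is not yet at its end: the energy there lies 45.9 kcal/mol above the minimum at the product end of the path. The whole path has a -17.3 kcal/mol reaction energy in electronic energy between the minima at the two ends of the path at B3LYP-D3(BJ)/def2-SVP in the gas phase.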